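How high is the price of bringing a nitrogen onto the far end of its own four-carbon chain? Before any number, the structures: `C[C@]12CCC[C@H](/C1=N\O)[C@H](c1ccccc1F)[N:4](CCC[CH2:2][Br:5])[C@@H]2c1ccccc1F>>C[C@]12CCC[C@H](/C1=N\O)[C@H](c1ccccc1F)[N+:4]1(CCC[CH2:2]1)[C@@H]2c1ccccc1F.[Br-:5]`. What happens here is a displacement of bromide by an amine of the same chain, which closes a ring.

What must be known? N4-C2 forms and C2-Br5 breaks, in the same step, and those are the only two bonds that change. N4 is a ring nitrogen in the reactant, and each of its two ring neighbours bears a fluorophenyl group. C2 is a methylene carbon carrying Br5 at the end of the chain. The oxime group belongs to the same framework, and none of its bonds changes. The product holds a new five-membered ring and a bromide ion. N4 bears a formal positive charge there.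

How stretched is the carbon-bromine bond at the top of the climb, and how close has the nitrogen come? The reactant has a C2-Br5 separation of 1.95 Å at the path's start. The saddle point shows 2.04 Å for N4-C2 and 2.52 Å for C2-Br5 at the saddle point. The product has N4-C2 measuring 1.53 Å at the product end.

How much of each bond exists at the transition state? A word on those numbers: bond orders are of Wiberg's kind, from GFN2-xTB. The saddle point carries a bond order of 0.34 for N4-C2 at the transition state beside a bond order of 0.53 for C2-Br5.

Only now the energy. Both energies and geometries are those of a neural network potential named OrbMol v2. For the energies, the measure is gas-phase free energy (298 K and 1 atm, low modes after Grimme), from the path's first minimum, where nothing else is named. How high is the climb, then? It comes out as a 26.4 kcal/mol barrier. And where does the step finish? The calculation arrives at a reaction energy that comes to 0.1 kcal/mol from the first minimum to the last, with the products still together as an ion pair. The barrier belongs to a single initial conformer. The potential stands in for ωB97M-V/def2-TZVPD. The uphill reaction energy belongs to the gas phase. A polar solvent stabilises the ammonium and bromide ions, and there such a ring closure runs downhill.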